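`N#C[C:4]1=[CH:7][CH:2]=[CH:5]C1.FC(F)(F)[CH:3]=[O:9]>>N#C[C@@:4]12C[C@@H:5]([CH:2]=[CH:7]1)[O:9][C@H:3]2C(F)(F)F`

`N#C[C:4]1=[CH:7][CH:2]=[CH:5]C1.C[CH:3]=[O:9]>>C[C@@H:3]1[C@@:4]2(C#N)C[C@H:5]([CH:2]=[CH:7]2)[O:9]1`

As drawn, from left to right, either reaction is a hetero-Diels-Alder reaction of a diene with a heterodienophile.

One swap separates the two drawings: the trifluoromethyl member carries a trifluoromethyl group on C3, and the methyl member carries a methyl group there. The diene is the same in both, a cyclopentadiene with a cyano group on C4. Its double bonds are C4-C7 and C2-C5, linked through the single bond C7-C2, and an unlabelled methylene carbon closes the five-membered ring between C4 and C5. The partner is an aldehyde: trifluoroacetaldehyde in the trifluoromethyl member, acetaldehyde in the methyl member. C3 is its carbonyl carbon and O9 its carbonyl oxygen.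

Same bond changes for both. C4-C3 forms and C5-O9 forms. As drawn, no bond breaks outright: C3-O9 drops to a single bond, C4-C7 drops to a single bond, C2-C5 drops to a single bond, and C7-C2 rises to a double bond. The varied group sits on a reacting atom. C3 is one end of the new bond to C4.

Each product is a bicyclic ether. Its six-membered ring runs C4, C3, O9, C5, C2, C7, the methylene carbon bridges C4 and C5, the cyano group stays on C4, and the varied group stays on C3.

The barriers are given in electronic energy, in the gas phase; the geometries come from B3LYP-D3(BJ)/def2-SVP for both levels; no lower barrier is named where the two lie within 1.0 kcal/mol; a barrier means, for both members, the height above the separated molecules.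

The trifluoromethyl member's barrier stands at 19.1 kcal/mol and the methyl member's at 26.5 kcal/mol at B3LYP/def2-SVP: the trifluoromethyl member has the lower barrier, by 7.4 kcal/mol.

For the trifluoromethyl member the barrier at B3LYP-D3(BJ)/def2-SVP is 11.3 kcal/mol, for the methyl member it is 19.0 kcal/mol: the trifluoromethyl member has the lower barrier, by 7.7 kcal/mol.

The barriers move by -7.8 kcal/mol for the trifluoromethyl member and by -7.5 kcal/mol for the methyl member between B3LYP/def2-SVP and B3LYP-D3(BJ)/def2-SVP; with its sign, as the methyl member's barrier less the trifluoromethyl member's, the gap reads +7.4 kcal/mol and then +7.7 kcal/mol: a move of 0.3 kcal/mol.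

For the 509 pairs counted in this class, which 516 reactions make up, the median size of a barrier's move is 7.2 kcal/mol, that of a gap's move 0.3 kcal/mol; 0.8 kcal/mol or less is the move of eight gaps in ten; among the 349 pairs with a called gap at B3LYP/def2-SVP the order is the same at B3LYP-D3(BJ)/def2-SVP for 322, the other way round for 2 and too close to call for 25; this pair is among those counted.

For a further pair of this class, the estimate of the gap at B3LYP-D3(BJ)/def2-SVP is the gap at B3LYP/def2-SVP, to within 0.8 kcal/mol in eight cases of ten; the barriers themselves move at least twice as far: 7.2 kcal/mol in the median against 0.3 kcal/mol; how true either level is lies outside these numbers.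

Worked on this pair: a move of 0.3 kcal/mol, within the allowance of 0.8 kcal/mol; and the order stands: the lower barrier is the trifluoromethyl member's at B3LYP/def2-SVP and at B3LYP-D3(BJ)/def2-SVP.

How often such an estimate holds was counted on some computed cases of the class; for further cases it may hold less often.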